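`CC(=O)[CH:4]=[N+:1]=[N-:2].C[C:7]#[C:5]C1CCCC1`

The ring in which the bonds change has five atoms: C4, N1 and N2 of the diazo compound, and C5 and C7 of the alkyne. The reaction as drawn runs `CC(=O)[CH:4]=[N+:1]=[N-:2].C[C:7]#[C:5]C1CCCC1>>CC(=O)[C@H:4]1[N:1]=[N:2][C:7](C)=[C:5]1C1CCCC1`. As drawn, from left to right, this step is a 1,3-dipolar cycloaddition of a diazo compound to an alkyne.

Take the partners atom by atom. In `CC(=O)[CH:4]=[N+:1]=[N-:2]` the atoms C4, N1 and N2 stand in a row, joined by two double bonds as drawn, with the formal positive charge on N1 and the formal negative charge on N2. C4 carries one hydrogen and a carbonyl group, and that carbonyl group bears a methyl group. In `C[C:7]#[C:5]C1CCCC1` a triple bond joins C5 and C7. C5 carries the cyclopentyl ring and C7 a methyl group, so the two ends of the alkyne differ. The drawing pairs C4 with C5 and N2 with C7.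

Two bonds form, C4-C5 and N2-C7, and they close the ring. C4-N1 drops to a single bond. C5-C7 is drawn triple in the alkyne and double in `CC(=O)[C@H:4]1[N:1]=[N:2][C:7](C)=[C:5]1C1CCCC1`, and N1-N2 is drawn double on both sides. The new ring therefore holds two double bonds, and the drawn product carries no formal charges. C4 is a stereocentre there, bonded to N1, C5, the carbonyl carbon and its hydrogen. The carbonyl group stays outside the ring, and its carbon-oxygen bond is drawn double on both sides. The cyclopentyl ring and the methyl group on C7 take no part in the bonds that change.

Now to the calculation. What follows is electronic energy at B3LYP-D3(BJ)/def2-SVP in the gas phase, with each barrier counted from the complex of the two partners, wherever nothing else is named. Charges are IAO charges and bond orders are Wiberg bond orders in the IAO basis.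

The atoms to look at are C4 and C5, and N2 and C7. 1% into the stretch of the path in which the bonds change, the electronic energy at B3LYP-D3(BJ)/def2-SVP in the gas phase stands at 14.4 kcal/mol above the complex of the two partners; C4-C5 is 2.64 Å long (bond order 0.05), N2-C7 is 2.55 Å long (0.06). The path runs in one stage.

Where does the transition state lie? 34% of the stretch of the path in which the bonds change lies before the transition state.

How high does it stand? The climb to it comes out as a 23.0 kcal/mol barrier at B3LYP-D3(BJ)/def2-SVP in the gas phase, in electronic energy, above the complex of the two partners. Beside that figure stands a 25.4 kcal/mol barrier at ωB97M-V/def2-TZVP//B3LYP-D3(BJ)/def2-SVP in the gas phase, in electronic energy, above the complex of the two partners.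

How far have the two forming bonds come at the transition state? At the transition state the two forming bonds stand, on average, at 28% of their change in bond order; under 40% counts as early and over 60% as late, so it is early; the per cent of the stretch measures something else, the place on the way.

The atoms to look at there are again C4, C5, N2 and C7. 34% into the stretch of the path in which the bonds change, the electronic energy at B3LYP-D3(BJ)/def2-SVP in the gas phase stands at 23.0 kcal/mol above the complex of the two partners; C4-C5 is 2.29 Å long (bond order 0.29), N2-C7 is 2.20 Å long (0.30). At 34% of that stretch the path is not yet at its end: the energy there lies 60.7 kcal/mol above the minimum at the product end of the path. The calculation gives a reaction energy of -37.7 kcal/mol at B3LYP-D3(BJ)/def2-SVP in the gas phase, in electronic energy, between the minima at the two ends of the path.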